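`CC[c:8]1o[cH:5][cH:2][cH:7]1.CC(=O)/[CH:4]=[CH:3]/Cl`

One group differs between the two structures: on the ring carbon C8, `CCc1ccco1` carries an ethyl group and `COc1ccco1` carries a methoxy group. The partner in both reactions is `CC(=O)/C=C/Cl`. For the ethyl member the whole change reads `CC[c:8]1o[cH:5][cH:2][cH:7]1.CC(=O)/[CH:4]=[CH:3]/Cl>>CC[C@@:8]12O[C@@H:5]([CH:2]=[CH:7]1)[C@@H:4](C(C)=O)[C@@H:3]2Cl`. The group stands directly on a reacting atom. C8-C3 forms there, to the carbon that bears the chlorine, and C5-C4 forms at the other carbon beside the ring oxygen, to the carbon that bears the acetyl group. Meanwhile C7-C2 rises to a double bond and C3-C4 drops to a single bond. Both transition states are endo, with the acetyl carbonyl s-cis to the C3-C4 double bond and the reacting atoms in a ring of six.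

A sceptic wants three things settled before accepting any story about this group. What happens to the barrier? Which new bond registers the change, if either does? And what happens to the charge on the reacting carbons?

Energies are needed for the first question, and barriers are counted from the separated molecules; unless something else is named they are given in electronic energy, in the gas phase, at ωB97M-V/def2-TZVP//B3LYP-D3(BJ)/def2-SVP. Setting the two members side by side, from the ethyl member to the methoxy member the barrier in electronic energy above the separated molecules at ωB97M-V/def2-TZVP//B3LYP-D3(BJ)/def2-SVP in the gas phase goes up by 1.1 kcal/mol, from 18.9 kcal/mol to 20.0 kcal/mol. How do the barriers stand with the method used for the geometries? The barrier in electronic energy above the separated molecules at B3LYP-D3(BJ)/def2-SVP in the gas phase for the ethyl member, 15.2 kcal/mol, and that for the methoxy member, 16.0 kcal/mol, are about the same.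

A gap between barriers names no atom, so the transition states have to be opened. For what comes next, by bond order is meant the Wiberg bond order in the IAO basis, by charge the IAO charge, at B3LYP-D3(BJ)/def2-SVP. The group sits on C8. The bond to examine now is C8-C3, and here the share of its change in bond order that C8-C3 has made at the transition state of the ethyl member, 56%, is larger than that at the transition state of the methoxy member, 48%. Then comes C5-C4, on the other side of the ring oxygen, where the share of its change in bond order that C5-C4 has made at the transition state of the methoxy member, 44%, is larger than that at the transition state of the ethyl member, 37%. How do the two bonds stand within the methoxy member? At the transition state of the methoxy member, C8-C3 and C5-C4 are about equally far along. And where on the path does the saddle point stand? The transition state is central in both members. Where does the step end? The reaction energy in electronic energy between the separate, relaxed molecules of the two sides at ωB97M-V/def2-TZVP//B3LYP-D3(BJ)/def2-SVP in the gas phase for the methoxy member, -15.8 kcal/mol, is lower than that for the ethyl member, -14.2 kcal/mol.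

That leaves the charges, taken atom by atom. At the carbon that carries the group, the charge on C8 at the transition state of the methoxy member, 0.38 e, is more positive than that at the transition state of the ethyl member, 0.20 e. At the other ring carbon that receives a new bond, the charge on C5 at the transition state of the ethyl member, 0.07 e, and that at the transition state of the methoxy member, 0.05 e, are about the same. On the partner's side, the charge on C3 at the transition state of the methoxy member, -0.17 e, is more negative than that at the transition state of the ethyl member, -0.12 e. Does the barrier go along with the charge on C3 here?

In this pair the lower barrier in electronic energy above the separated molecules at ωB97M-V/def2-TZVP//B3LYP-D3(BJ)/def2-SVP in the gas phase goes with the less negative charge on C3 at the transition state.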